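`C[C:7]#[N+:2][CH2-:5].N#CC[C:3]1=[CH:6]CCCC1`

What does a methyl group on C7, in place of hydrogen, do to the barrier of the addition `C[C:7]#[N+:2][CH2-:5].N#CC[C:3]1=[CH:6]CCCC1>>C[C:7]1=[N:2][CH2:5][C@:3]2(CC#N)CCCC[C@H:6]12`?

The answer starts from the drawn partners. The methyl member begins with `[CH2-:5][N+:2]#[C:7]C` and the hydrogen member with `[CH:7]#[N+:2][CH2-:5]`, and both meet `N#CC[C:3]1=[CH:6]CCCC1`. In the first two, C7 is triple-bonded to N2, and N2 is joined to the methylene end C5. C7 carries the methyl group in one member and a hydrogen in the other. In the ring partner, C3 and C6 are the two ends of the ring double bond: C3 carries the cyanomethyl group and C6 carries one hydrogen. C7-C6 and C5-C3 form and close a five-membered ring, C7-N2 drops to a double bond, and C6-C3 drops to a single bond. The group that varies stands on C7, an atom that gains a bond.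

What would one expect from these structures alone? The forecaster reasoned that the methyl group would push some electron density into the molecule that carries it. It thought that the same group would also stabilise the free reactant and take back part of that gain. The forecaster pictured the methyl group close to the ring hydrogens at the transition state, and it reasoned that the approach would need more distortion. The forecaster concluded that the hydrogen member would have the lower barrier, and it guessed a size for the gap as well.

Energies are given in electronic energy at ωB97M-V/def2-TZVP//B3LYP-D3(BJ)/def2-SVP in the gas phase and a barrier is counted from the separated molecules, unless something else is named. On the order of the two barriers, the blind forecast that the hydrogen member would have the lower barrier does not hold: the barrier in electronic energy above the separated molecules at ωB97M-V/def2-TZVP//B3LYP-D3(BJ)/def2-SVP in the gas phase for the hydrogen member, 12.0 kcal/mol, is higher than that for the methyl member, 8.6 kcal/mol. The barrier in electronic energy above the separated molecules at ωB97M-V/def2-TZVP//B3LYP-D3(BJ)/def2-SVP in the gas phase of the methyl member lies 3.4 kcal/mol below that of the hydrogen member. The blind forecast of 2.0 kcal/mol for the gap by which the hydrogen member would lie below the other, both barriers taken in electronic energy above the separated molecules at ωB97M-V/def2-TZVP//B3LYP-D3(BJ)/def2-SVP in the gas phase, came out 5.4 kcal/mol too large.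

For the transition states, charges are IAO charges and bond orders are Wiberg bond orders in the IAO basis, at B3LYP-D3(BJ)/def2-SVP. The transition state is early in both members. The group sits on C7, and the bond to ask about next is C7-C6, taken beside C5-C3. At the transition state of the methyl member, C7-C6 and C5-C3 are about equally far along, and C7-C6 and C5-C3 are about equally far along at the transition state of the hydrogen member. Across the pair, the two members are about the same in the share of its change in bond order that C7-C6 has made, the share of its change in bond order that C5-C3 has made and the charge on C3, all at the transition state.

At the end of the step stand the products, `CC1=NC[C@]2(CC#N)CCCC[C@H]12` for the methyl member and `N#CC[C@@]12CCCC[C@@H]1C=NC2` for the hydrogen member. For the whole step, the reaction energy in electronic energy between the separate, relaxed molecules of the two sides at ωB97M-V/def2-TZVP//B3LYP-D3(BJ)/def2-SVP in the gas phase for the hydrogen member, -74.3 kcal/mol, is higher than that for the methyl member, -76.8 kcal/mol. The barriers also come in a second pair: the barrier in electronic energy above the separated molecules at B3LYP-D3(BJ)/def2-SVP in the gas phase for the methyl member, 5.3 kcal/mol, is lower than that for the hydrogen member, 8.8 kcal/mol.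

What remains is the charge on the reacting atoms, beginning where the group sits. At C7, the charge on C7 at the transition state of the hydrogen member, -0.11 e, is more negative than that at the transition state of the methyl member, 0.09 e. C6, the atom that C7 bonds to, comes next: the charge on C6 at the transition state of the methyl member, -0.17 e, is more negative than that at the transition state of the hydrogen member, -0.14 e. At C5, on the other forming bond, the charge on C5 at the transition state of the methyl member, -0.28 e, is more negative than that at the transition state of the hydrogen member, -0.23 e.

Which of these charges goes with the barrier in this pair?

In this pair the lower barrier in electronic energy above the separated molecules at ωB97M-V/def2-TZVP//B3LYP-D3(BJ)/def2-SVP in the gas phase goes with the more negative charge on C5 at the transition state.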